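`COC[C:9]#[N+:8][S-:3].FC(F)(F)[C:5]#[CH:2]`

A methoxymethyl group stands on C9 of the dipole, whose other end is S3, with N8 between them. The alkyne carries a trifluoromethyl group on C5 and a hydrogen on C2. The step as drawn is `COC[C:9]#[N+:8][S-:3].FC(F)(F)[C:5]#[CH:2]>>COC[c:9]1[n:8][s:3][c:5](C(F)(F)F)[cH:2]1`. The step drawn here, read from left to right, is a 1,3-dipolar cycloaddition of a nitrile sulfide to an alkyne. Two new bonds form, C9-C2 and S3-C5. The product holds a five-membered ring.

What should such a step cost, and what should it release? The forecaster reasoned that the trifluoromethyl group would pull down the empty orbitals of the alkyne and would make it a good partner for the dipole. It thought that a poorly stabilised dipole would add fast. The forecaster expected a low barrier from the separated molecules. It reasoned that two pi bonds traded for two sigma bonds would make the step strongly downhill.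

How high is the barrier? Energies are given in electronic energy at ωB97M-V/def2-TZVP//B3LYP-D3(BJ)/def2-SVP in the gas phase, unless something else is named, and a barrier is counted from the separated molecules. The calculation finds a barrier of 5.4 kcal/mol in electronic energy above the separated molecules at ωB97M-V/def2-TZVP//B3LYP-D3(BJ)/def2-SVP in the gas phase. The blind forecast of 9.0 kcal/mol for the barrier in electronic energy above the separated molecules at ωB97M-V/def2-TZVP//B3LYP-D3(BJ)/def2-SVP in the gas phase was 3.6 kcal/mol too high.

What becomes of that number as the kind of energy changes? With zero-point energy included, the saddle point stands at a barrier of 6.0 kcal/mol in electronic energy with zero-point energy above the separated molecules at ωB97M-V/def2-TZVP//B3LYP-D3(BJ)/def2-SVP in the gas phase. Enthalpy comes to a barrier of 5.8 kcal/mol in enthalpy above the separated molecules at ωB97M-V/def2-TZVP//B3LYP-D3(BJ)/def2-SVP in the gas phase. Free energy brings a barrier of 17.7 kcal/mol in free energy (harmonic, 1 atm) above the separated molecules at ωB97M-V/def2-TZVP//B3LYP-D3(BJ)/def2-SVP in the gas phase. The treatment of low modes after Grimme gives each vibration an entropy between that of a harmonic oscillator and that of a free rotor, closer to the rotor the softer the vibration, while zero-point energy and enthalpy stay harmonic. That treatment yields a barrier of 18.7 kcal/mol in free energy (low modes after Grimme, 1 atm) above the separated molecules at ωB97M-V/def2-TZVP//B3LYP-D3(BJ)/def2-SVP in the gas phase. In the other standard state, the harmonic count stands at a barrier of 15.8 kcal/mol in free energy (harmonic, 1 M) above the separated molecules at ωB97M-V/def2-TZVP//B3LYP-D3(BJ)/def2-SVP in the gas phase. The low-mode count in that state stands at a barrier of 16.8 kcal/mol in free energy (low modes after Grimme, 1 M) above the separated molecules at ωB97M-V/def2-TZVP//B3LYP-D3(BJ)/def2-SVP in the gas phase.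

From where is the barrier counted? The minimum at the reactant end of the path is the complex of the two partners, a second zero beside the separated molecules. How far apart do the two zeros lie? Counted from the complex of the two partners the barrier in electronic energy at B3LYP-D3(BJ)/def2-SVP in the gas phase is 6.8 kcal/mol higher than counted from the separated molecules. The depth of the complex is no sharp number here: in a double-zeta basis close partners borrow each other's basis functions, and that lowers both the complex and the transition state by a few kcal/mol against the separated molecules. The calculation has a barrier of 9.3 kcal/mol in electronic energy above the complex of the two partners at ωB97M-V/def2-TZVP//B3LYP-D3(BJ)/def2-SVP in the gas phase. The low-mode treatment gives a barrier of 10.3 kcal/mol in free energy (low modes after Grimme, 1 M) above the complex of the two partners at ωB97M-V/def2-TZVP//B3LYP-D3(BJ)/def2-SVP in the gas phase.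

Where does the step lead? The path runs to a reaction energy in electronic energy between the minima at the two ends of the path at ωB97M-V/def2-TZVP//B3LYP-D3(BJ)/def2-SVP in the gas phase that comes to -89.1 kcal/mol. The same path also carries a reaction energy in electronic energy between the minima at the two ends of the path at B3LYP-D3(BJ)/def2-SVP in the gas phase that comes to -80.9 kcal/mol. The two sides show a reaction energy in electronic energy between the separate, relaxed molecules of the two sides at ωB97M-V/def2-TZVP//B3LYP-D3(BJ)/def2-SVP in the gas phase that comes to -93.0 kcal/mol. The blind forecast of -80.0 kcal/mol for the reaction energy in electronic energy between the separate, relaxed molecules of the two sides at ωB97M-V/def2-TZVP//B3LYP-D3(BJ)/def2-SVP in the gas phase was 13.0 kcal/mol too high.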